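On seeing `[H]/N=[CH:5]/[C:3](C)=[C:1](/N)[NH:4]C>>[H]/N=[CH:5]/[NH:4]C.C[C:3]#[C:1]N`, the forecaster thought of a fragmentation that passes through a cyclic array of four atoms. The drawing fixes the connectivity. N4 carries a methyl group and is bonded to C1, and C1 also bears an amino group. C1 is double-bonded to C3, and C3 bears a methyl group and C5, the carbon of the imine unit. In the products, N4 is bonded to C5, and a triple bond joins C1 and C3, with the amino group on C1 and the methyl group on C3. One bond forms and two break: N4-C5 forms, C3-C5 breaks and N4-C1 breaks.

The forecaster judged that a four-center passage would be geometrically awkward and electronically poorly matched. It reasoned that the reaction would be strongly uphill, because the product with the triple bond should be a high-energy species next to the conjugated reactant. The forecaster thought that the other product would compensate only in part. In the forecaster's view, the amino group on C1 and the methylated N4 would help a little, yet these effects could not offset the cost of building the triple bond. The forecaster concluded that these two costs would fix the height of the barrier. It reasoned that an endothermic step should have a transition state resembling the products. The transition state should therefore be late. The forecaster expected the breaking bond to be stretched at that point, and it expected the new bond to be already substantially formed.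

The calculated path is the subject from here on. The level is ωB97M-V/def2-TZVP//B3LYP-D3(BJ)/def2-SVP in the gas phase and the energies are given in electronic energy, unless something else is named; a barrier is counted from the minimum at the reactant end of the path. The two ends of the path are separated by a 42.4 kcal/mol reaction energy in electronic energy between the minima at the two ends of the path at ωB97M-V/def2-TZVP//B3LYP-D3(BJ)/def2-SVP in the gas phase. The step carries a barrier in electronic energy above the minimum at the reactant end of the path at ωB97M-V/def2-TZVP//B3LYP-D3(BJ)/def2-SVP in the gas phase that comes to 96.2 kcal/mol. The blind forecast of 52.0 kcal/mol for the barrier in electronic energy above the minimum at the reactant end of the path at ωB97M-V/def2-TZVP//B3LYP-D3(BJ)/def2-SVP in the gas phase lies 44.2 kcal/mol under the calculated value.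

The geometry of the saddle point comes next, and N4-C5 is the bond to take up at the outset. The optimised structure has N4-C5 at 1.51 Å at the transition state. The forecast of 1.90 Å for N4-C5 is 0.39 Å longer than the calculated value. Next comes N4-C5 at 1.38 Å at the product end of the path.

C3-C5 is the following question. Its two values along the path are C3-C5 at 1.43 Å at the reactant end of the path and C3-C5 at 1.66 Å at the transition state. The forecast of 2.05 Å for C3-C5 is 0.39 Å longer than the calculated value. The remaining bond goes with N4-C1 at 1.35 Å at the reactant end of the path and N4-C1 at 2.11 Å at the transition state.

The motion across the saddle point has a single imaginary frequency of 315i cm-1. N4-C1 makes up 81% of the stretching of the three forming and breaking bonds in the imaginary mode, while C3-C5 makes up 17% of the stretching of the three forming and breaking bonds in the imaginary mode and N4-C5 makes up 2% of the stretching of the three forming and breaking bonds in the imaginary mode.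

Electronic structure is the remaining matter. Bond orders are Wiberg bond orders in the IAO basis and charges are IAO charges, at B3LYP-D3(BJ)/def2-SVP. The calculation places -0.19 e on C3 at the reactant end of the path and -0.02 e on C3 at the transition state. The neighbouring carbon carries 0.26 e on C1 at the reactant end of the path and 0.12 e on C1 at the transition state. The optimised structure has a bond order of 0.88 for N4-C5, a bond order of 0.72 for C3-C5 and a bond order of 0.31 for N4-C1. Alongside them stands a bond order of 1.96 for C1-C3. In terms of progress, N4-C5 stands at 77% of its change in bond order, C3-C5 stands at 43% of its change in bond order and N4-C1 stands at 76% of its change in bond order. On average the three forming and breaking bonds stand at 65% of their change in bond order. On the position of the saddle point along the path, the blind forecast that the transition state would be late holds: the transition state is late.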